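Reading outward from the reacting atoms, start with the groups in `[F:3][C:6][F:8].FC(F)(F)[C:9]#[C:7]c1ccc(Cl)cc1>>FC(F)(F)[C:9]1=[C:7](c2ccc(Cl)cc2)[C@:6]1([F:3])[F:8]`. The step drawn here, read from left to right, is an addition of a singlet carbene to an alkyne (a cyclopropene forms). The carbene `[F:3][C:6][F:8]` is one carbon, C6, carrying two fluorines, F3 and F8, and nothing else: two bonds, no hydrogen and no formal charge as drawn. The alkyne `FC(F)(F)[C:9]#[C:7]c1ccc(Cl)cc1` has its triple bond between C9 and C7, and neither of those carbons has a hydrogen on it. C9 carries a trifluoromethyl group, which puts three fluorines on the carbon right next to a reacting atom. C7 carries a phenyl ring, and that ring has a chlorine on the carbon para to the point where C7 is attached. The fluorines of the reacting partners therefore stand in two places: directly on C6, and one carbon away from C9. Two bonds form, C6-C9 and C6-C7, and both run from the one carbon C6 to the two ends of the alkyne. C9-C7, drawn as a triple bond in the alkyne, is a double bond in the product. What is new in `FC(F)(F)[C:9]1=[C:7](c2ccc(Cl)cc2)[C:6]1([F:3])[F:8]` is the three-membered ring of C6, C7 and C9. C6 now has four bonds, two to fluorine and two into the ring, and the double bond of the ring lies opposite it. Counted from the separated molecules: electronic energies, gas phase, geometries from B3LYP-D3(BJ)/def2-SVP throughout. This step's barrier is 5.6 kcal/mol at B3LYP-D3(BJ)/def2-SVP and 12.9 kcal/mol at ωB97M-V/def2-TZVP: it moves by +7.3 kcal/mol. The class's own record, 82 steps computed alike: a median move of +6.8 kcal/mol, eight of ten from +5.7 kcal/mol to +7.5 kcal/mol: this step lies inside that span. For a next step of this class computed alike, add the class's median to its barrier at B3LYP-D3(BJ)/def2-SVP and allow 1.1 kcal/mol either way for the barrier at ωB97M-V/def2-TZVP: in the class itself that held for eight of ten or more of the steps. If nothing is added, this step's barrier at B3LYP-D3(BJ)/def2-SVP is 7.3 kcal/mol off the one at ωB97M-V/def2-TZVP; the class's median added gives a sum of 12.4 kcal/mol, 0.5 kcal/mol away: within the allowance. This step does not belong to the 82 steps counted.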